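The forecaster could see two drawn molecules, the product, and the list of bonds that change. It could see no energy, no length and no optimised geometry. The reaction as drawn is `[C-:3]#[O+:8].N[O:7][CH:9]=O>>N[O:7][C:3](=[O:8])[CH:9]=O`.

What do the structures alone say? Partner A is `[C-:3]#[O+:8]`, which bears C3 and O8, and partner B is `N[O:7][CH:9]=O`, which bears O7 and C9. In the product C3 stands between O7 and C9. The bond C3-C9 forms, the bond C3-O7 forms, and the bond C9-O7 breaks. The three reacting atoms C3, O7 and C9 make up a ring of three atoms at the transition state. The amino group stays on O7 throughout, and C9 keeps its own carbonyl oxygen and its hydrogen.

How did the forecaster reason toward a barrier? The forecaster pictured C3 as the nucleophilic end that would approach the formyl carbon C9. It reasoned that O7 would swing over to C3 to complete the cycle. The forecaster judged the free diatomic to be a poor insertion partner, since its multiple bond would have to be partly given up. It reasoned that charge separation would add to the cost. With no metal and no base to assist, the forecaster expected a barrier above those of ordinary organic steps.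

How did it reason toward the geometry? The forecaster thought of the process as a balanced exchange among three centres. It expected the saddle point to lie in the middle of the path for that reason. It expected both oxygen bonds, the forming C3-O7 and the breaking C9-O7, to be stretched there, and it guessed that the breaking bond would be the longer of the two.

Where do the atoms stand in the optimised saddle point? The new carbon-carbon contact appears as a C3-C9 distance of 1.56 Å at the transition state, and the path ends on a C3-C9 distance of 1.54 Å at the product end of the path. The vibration that carries the system over the top has a single imaginary frequency of 475i cm-1.

What of the forming bond to oxygen? The saddle point has a C3-O7 distance of 1.92 Å at the transition state. On this length, the forecast of 1.85 Å for C3-O7 is 0.07 Å shorter than the calculated value and counts as a hit.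

What of the breaking bond? It sets out from a C9-O7 distance of 1.34 Å at the reactant end of the path, and the optimised structure shows a C9-O7 distance of 1.76 Å at the transition state. The forecast of 1.90 Å for C9-O7 is 0.14 Å longer than the calculated value and counts as a hit. The guess that the breaking bond would be the longer does not hold, however: C9-O7 is shorter than C3-O7 at the saddle point.

How far has each bond come by then? A convention is needed for this: by bond order is meant the Wiberg bond order in the IAO basis, by charge the IAO charge, at B3LYP-D3(BJ)/def2-SVP. For the carbon-carbon bond, C3-C9 has covered 92% of the way to its product bond order at the transition state. For the breaking bond, C9-O7 has covered 62% of the way to its product bond order, and for the forming bond to oxygen, C3-O7 has covered 34% of the way to its product bond order. Over all of them, on average the three forming and breaking bonds stand at 63% of their change in bond order. As to the place of the saddle point on the path, the blind forecast that the transition state would be central does not hold: the saddle point is late.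

Which partner pays for reaching that shape? The energies need their convention at this point: what follows is electronic energy at ωB97M-V/def2-TZVP on geometries from B3LYP-D3(BJ)/def2-SVP in the gas phase wherever nothing else is named, with each barrier counted from the separated molecules. Between the two molecules, the electronic distortion energy of partner A at B3LYP-D3(BJ)/def2-SVP in the gas phase, 0.5 kcal/mol, is smaller than that of partner B, 42.0 kcal/mol. The two distorted molecules meet with an electronic interaction energy of 5.0 kcal/mol between the two distorted partners at the transition state at B3LYP-D3(BJ)/def2-SVP in the gas phase. In the calculation, the 0.5 kcal/mol of electronic energy to distort partner A, the 42.0 kcal/mol of electronic energy to distort partner B and the electronic interaction energy of 5.0 kcal/mol between them add up to the barrier of 47.5 kcal/mol in electronic energy above the separated molecules at B3LYP-D3(BJ)/def2-SVP in the gas phase.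

How high is the barrier with the larger basis? The calculation arrives at a barrier in electronic energy above the separated molecules at ωB97M-V/def2-TZVP//B3LYP-D3(BJ)/def2-SVP in the gas phase that comes to 56.7 kcal/mol. Regarding this height, the blind forecast of 45.0 kcal/mol for the barrier in electronic energy above the separated molecules at ωB97M-V/def2-TZVP//B3LYP-D3(BJ)/def2-SVP in the gas phase lies 11.7 kcal/mol under the calculated value.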